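The reactant is `C[N+:4](C)(C)[N-:6][C:1](=[O:8])[c:5]1ccc(C#N)cc1`. N4 carries three methyl groups and a formal positive charge, and it is bonded to N6, which carries a formal negative charge. N6 is also bonded to the acyl carbon C1. C1 holds the oxygen O8 by a double bond and the ring carbon C5 by a single bond. The ring bears a cyano group at the position opposite C5.

Drawn in full, the step is `C[N+:4](C)(C)[N-:6][C:1](=[O:8])[c:5]1ccc(C#N)cc1>>C[N:4](C)C.N#Cc1cc[c:5]([N:6]=[C:1]=[O:8])cc1`. The step drawn here, read from left to right, is a Curtius-type rearrangement of an N-acyl aminimide, the carbon group passing from the acyl carbon to nitrogen as the tertiary amine leaves.

Setting the two sides against each other, one bond forms and two break: C5-N6 forms, C5-C1 breaks and N6-N4 breaks. C5 thus trades C1 for N6 as its partner, and N6 trades N4 for C5. N4 leaves with its three methyl groups as a neutral amine. C1-N6 rises to a double bond, and C1 stays attached to O8 and N6 alone. On the right, a chain of three atoms, N6, C1 and O8, runs off the ring at C5. The cyano group stands on both sides as drawn.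

Now for the energies and the bond orders along the path. The level is B3LYP-D3(BJ)/def2-SVP in the gas phase and the energies are given in electronic energy, unless something else is named; a barrier is counted from the minimum at the reactant end of the path. Charges are IAO charges and bond orders are Wiberg bond orders in the IAO basis. The three bonds to look at are C5-N6, C5-C1 and N6-N4. 26% into the stretch of the path in which the bonds change, the electronic energy at B3LYP-D3(BJ)/def2-SVP in the gas phase stands at 30.0 kcal/mol above the minimum at the reactant end of the path; C5-N6 is 2.09 Å long (bond order 0.15), C5-C1 is 1.58 Å long (0.80), N6-N4 is 1.92 Å long (0.58).

Where does the transition state lie? The transition state lies at 43% of the stretch of the path in which the bonds change. How do the three bonds stand there? 43% into the stretch of the path in which the bonds change, the electronic energy at B3LYP-D3(BJ)/def2-SVP in the gas phase stands at 37.1 kcal/mol above the minimum at the reactant end of the path; C5-N6 is 1.87 Å long (bond order 0.40), C5-C1 is 1.66 Å long (0.59), N6-N4 is 2.16 Å long (0.27). The barrier comes out as a 37.1 kcal/mol barrier in electronic energy above the minimum at the reactant end of the path at B3LYP-D3(BJ)/def2-SVP in the gas phase. Beside it stands a 40.9 kcal/mol barrier in electronic energy above the minimum at the reactant end of the path at ωB97M-V/def2-TZVP//B3LYP-D3(BJ)/def2-SVP in the gas phase.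

How far have the forming and breaking bonds come at the transition state? The three forming and breaking bonds have made 49% of their change in bond order at the transition state, on average: by that measure (under 40% early, over 60% late) it is central; where it lies on the way, in per cent of the stretch, is another measure.

Do the bonds change together or one after the other? Along the path C5-N6 lags behind N6-N4, and along the path C5-C1 lags behind N6-N4. Along the path the bonds change in one stage.

At what point of the stretch does each of the three bonds reach the middle of its change? N6-N4 is half changed at 32% of the stretch of the path in which the bonds change, C5-N6 is half changed at 51% of that stretch, and C5-C1 is half changed at 50% of that stretch.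

The same three bonds, C5-N6, C5-C1 and N6-N4, are the ones to read once more. 98% into the stretch of the path in which the bonds change, the electronic energy at B3LYP-D3(BJ)/def2-SVP in the gas phase stands at 2.2 kcal/mol below the minimum at the reactant end of the path; C5-N6 is 1.42 Å long (bond order 0.97), C5-C1 is 2.11 Å long (0.06), N6-N4 is 2.69 Å long (0.01). At 98% of that stretch the path is not yet at its end: the energy there lies 23.7 kcal/mol above the minimum at the product end of the path. The calculation gives a -25.9 kcal/mol reaction energy in electronic energy between the minima at the two ends of the path at B3LYP-D3(BJ)/def2-SVP in the gas phase.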